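`O=[C:7]([N:5]=[N+:8]=[N-:6])[C:3]1(c2cc(F)cc(F)c2)CC1`

A: Start at C7, the carbonyl carbon. It carries the oxygen and N5, the azide nitrogen bonded to it. N5 is joined to N8, the central nitrogen with the formal positive charge, and N6 stands at the terminus with the formal negative charge.

B: And the fourth... no, the third substituent on C7?

A: That is C3, a ring carbon. It belongs to a three-membered carbon ring with two methylene groups, and it also bears a phenyl ring with two fluorine atoms. So C3 has four carbon neighbours, and C7 is one of them.

B: Write the change out, with labels.

A: Here it is: `O=[C:7]([N:5]=[N+:8]=[N-:6])[C:3]1(c2cc(F)cc(F)c2)CC1>>[N:6]#[N:8].O=[C:7]=[N:5][C:3]1(c2cc(F)cc(F)c2)CC1`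

B: Which bonds does that touch?

A: C3-C7 breaks and C3-N5 forms, so the ring carbon trades C7 for N5 as its partner. N5-N8 breaks, and N6 and N8 leave as dinitrogen. C7-N5 rises to a double bond, and N6-N8 to a triple bond. That makes one bond formed and two broken.

B: And what stays as drawn?

A: The oxygen stays on C7. The three-membered ring and the fluorinated phenyl ring appear unchanged on both sides, and C3 keeps both of them.

A: As drawn, from left to right, this step is a Curtius rearrangement.

B: Then three things are open. Where on the path does the transition state lie? How high is it? And do the bonds change together or one after the other?

A: We need the terms for the numbers. Energies are given in electronic energy at B3LYP-D3(BJ)/def2-SVP in the gas phase, unless something else is named, and a barrier is counted from the minimum at the reactant end of the path. Also, bond orders are Wiberg bond orders in the IAO basis and charges are IAO charges.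

B: Which atoms do we look at?

A: Look at C3 and N5, and at the three bonds C3-N5, C3-C7 and N5-N8. In the calculation, 23% into the stretch of the path in which the bonds change, the electronic energy at B3LYP-D3(BJ)/def2-SVP in the gas phase stands at 37.4 kcal/mol above the minimum at the reactant end of the path; C3-N5 is 2.16 Å long (bond order 0.16), C3-C7 is 1.58 Å long (0.77), N5-N8 is 1.78 Å long (0.50).

B: Is that the point we are after?

A: Yes. The transition state lies at 23% of the stretch of the path in which the bonds change, and judged by how far the bond changes have come, the transition state is early.

B: How high does that make the step?

A: The calculation gives a 37.4 kcal/mol barrier in electronic energy above the minimum at the reactant end of the path at B3LYP-D3(BJ)/def2-SVP in the gas phase. Beside it stands a 29.7 kcal/mol barrier in electronic energy above the minimum at the reactant end of the path at ωB97M-V/def2-TZVP//B3LYP-D3(BJ)/def2-SVP in the gas phase.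

B: Now the sequence. Which of the bonds moves ahead of the others?

A: Along the path N5-N8 changes before C3-N5, and along the path N5-N8 changes before C3-C7.

B: And the two bonds at C3, do they go one after the other?

A: Along the path C3-C7 and C3-N5 change together.

B: What is there to look at on the far side of the transition state?

A: Stay with C3, now bound toward N5, and with the gap between N5 and N8. Then, 99% into the stretch of the path in which the bonds change, the electronic energy at B3LYP-D3(BJ)/def2-SVP in the gas phase stands at 27.4 kcal/mol below the minimum at the reactant end of the path; C3-N5 is 1.49 Å long (bond order 0.88), C3-C7 is 2.12 Å long (0.05), N5-N8 is 2.76 Å long (0.01). At 99% of that stretch the path is not yet at its end: the energy there lies 17.0 kcal/mol above the minimum at the product end of the path. The step closes with a reaction energy in electronic energy between the minima at the two ends of the path at B3LYP-D3(BJ)/def2-SVP in the gas phase that comes to -44.4 kcal/mol. With the geometries unchanged, a better level, ωB97M-V/def2-TZVP, gives this step a reaction energy of -52.4 kcal/mol.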